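Start with the groups at the reacting atoms in `C=[C:1]=[O:6].C[CH:3]=[C:5]=O>>C=[C:1]1[O:6][C:5](=O)[C@@H:3]1C`: you see a methylene group on C1, a methyl group and a hydrogen on C3, and a terminal oxygen on C5. The step drawn here, read from left to right, is a [2+2] cycloaddition of two ketenes to a 4-alkylidene beta-lactone (the diketene type). What are the two molecules on the left? `C=[C:1]=[O:6]` is ketene itself, with C1 doubly bonded to O6. `C[CH:3]=[C:5]=O` is methylketene, with C3 doubly bonded to C5. And on the right? `C=[C:1]1[O:6][C:5](=O)[C@@H:3]1C` is a single molecule built on a four-membered ring of C1, O6, C5 and C3. Which bonds are new? C3-C1 forms, and C5-O6 forms. What has gone from the left side? The double bond C3-C5 drops to a single bond, and the double bond C1-O6 drops to a single bond. O6 now links C1 to the carbonyl carbon C5, and C3 is a stereocentre as drawn.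

All energies are electronic energies in the gas phase; by reaction energy is meant the difference between the separate, relaxed molecules of the two sides; the two levels differ in how the energy is computed, not in the structures: the geometries are those of B3LYP-D3(BJ)/def2-SVP. For this step the calculation gives a reaction energy of -27.4 kcal/mol at M06-2X/def2-TZVP and of -29.1 kcal/mol at ωB97M-V/def2-TZVP; the shift is -1.7 kcal/mol. In this class, with 134 steps counted, the shift has its median at -1.9 kcal/mol; -2.5 kcal/mol to -1.3 kcal/mol holds eight of ten; not among those counted, this step lies inside that span. With a further step of this class in hand, the estimate of the reaction energy at ωB97M-V/def2-TZVP is the value at M06-2X/def2-TZVP less 1.9 kcal/mol, usually to within 0.6 kcal/mol, as far as that span reaches from the median; the margin tells how well the one level can stand in for the other in this class, not how accurate either is. Applied to this step, the rule turns -27.4 kcal/mol into -29.3 kcal/mol (less 1.9 kcal/mol); the value computed at ωB97M-V/def2-TZVP is -29.1 kcal/mol; the two values lie 0.2 kcal/mol apart, inside the margin.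

How often such an estimate holds was counted on some computed cases of the class; for further cases it may hold less often.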